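The bond to make and the bond to break, read from `CC/[N:7]=[C:4](\C)[N:8](c1ccoc1)[C:2](C)=O>>CC[N:7](/[C:4](C)=[N:8]/c1ccoc1)[C:2](C)=O`, are C2-N7 and C2-N8. The step drawn here, read from left to right, is a 1,3-shift of an acyl group between the two nitrogens of an amidine. The reactant is an amidine in which C4 stands between the two nitrogens and carries a methyl group as its third substituent. C4 is double-bonded to N7 and single-bonded to N8. N7 carries an ethyl group and has no other substituent beyond C4. N8 has three single bonds: to C4, to a furan ring and to the acetyl carbon C2. The furan is a five-membered ring with one oxygen, and it is joined to N8 through a ring carbon that has no bond to that oxygen. C2 is the carbonyl carbon of the acetyl group, bearing a methyl group and a double-bonded oxygen besides its bond to N8. No bond joins N7 and C2 in the reactant; they are linked through C4 and N8. In the step, C2-N7 forms and C2-N8 breaks. N8-C4 rises to a double bond and C4-N7 drops to a single bond. The oxygen and the methyl group stay on C2, the ethyl group stays on N7, the furan ring stays on N8, and the methyl group stays on C4. New in the product is the acetyl group on N7, which now bears ethyl, acetyl and C4 through three single bonds, while N8 is left with the furan ring and the double bond to C4. On geometries from B3LYP-D3(BJ)/def2-SVP throughout: electronic energies in the gas phase, with barriers from the reactant at its lowest located minimum. This step's barrier is 24.4 kcal/mol at B3LYP/def2-SVP and 25.1 kcal/mol at B3LYP-D3(BJ)/def2-SVP: it moves by +0.7 kcal/mol. For that change the class's median is +0.1 kcal/mol over 49 steps computed alike; eight of ten lie between -0.8 kcal/mol and +0.8 kcal/mol; this step lies inside that span. Between B3LYP/def2-SVP and B3LYP-D3(BJ)/def2-SVP the class's median move is small, +0.1 kcal/mol: on a next step of this class computed alike it is the allowance that counts: 0.9 kcal/mol around the barrier at B3LYP/def2-SVP with the median added, as in eight of ten or more of these steps. For this step too the sum came within the allowance: 24.5 kcal/mol, 0.6 kcal/mol from its barrier at B3LYP-D3(BJ)/def2-SVP; with nothing added the two barriers lie 0.7 kcal/mol apart; this step is one of the 49 steps counted.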